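Where on its path does the saddle point of this step lie, and does the step go with the others of its class?

Let us begin with what the reactant carries, `C[C@@H:3]1[O:5][C:6](=O)[CH2:8][CH:9]=[C:1]1Br`. Its ring has six members, five carbons and one oxygen. C3 bears a methyl group and one hydrogen, is a stereocentre as drawn, and sits between the ring oxygen O5 and C1. C1 bears the bromine atom and stands in a double bond to C9, which bears one hydrogen. C6 is a carbonyl carbon, joined to O5 on one side and to the methylene carbon C8 on the other. C8 bears two hydrogens and links C6 to C9. So the methyl group and the bromine sit on neighbouring atoms, C3 and C1, and the carbonyl group sits next to both O5 and C8.

Now the whole step as drawn: `C[C@@H:3]1[O:5][C:6](=O)[CH2:8][CH:9]=[C:1]1Br>>C/[CH:3]=[C:1](\Br)[CH:9]=[CH2:8].O=[C:6]=[O:5]`.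

As drawn, from left to right, this step is a retro-hetero-Diels-Alder loss of carbon dioxide from a 3,6-dihydro-2-pyranone to a diene.

Two bonds break, C8-C6 and C3-O5, and the ring opens at both places. No new bond joins two atoms that were separate in the reactant. C6 departs with O5 and its carbonyl oxygen as carbon dioxide, `O=[C:6]=[O:5]`. The atoms C3, C1, C9 and C8 stay bonded in a row and make up the diene `[CH2:8]=[CH:9]/[C:1](Br)=[CH:3]/C`. The other four bonds on the list change their order. C8-C9 rises to a double bond, C1-C3 rises to a double bond, and O5-C6 rises to a double bond, while C9-C1 drops to a single bond. The bromine stays on C1, now an inner atom of the diene, and the methyl group stays on C3. C8 ends up as the methylene end of the diene. No hydrogen moves: C3 keeps its one, C9 its one and C8 its two. C3 is no longer a stereocentre in the product. All six bond changes belong to the same step.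

A bond's progress is the share made of its change in Wiberg bond order from end to end of the path; the energies, electronic, in the gas phase, at B3LYP-D3(BJ)/def2-SVP, count from the minimum at the reactant end of the path. 37.7 kcal/mol up to the saddle point, -0.4 kcal/mol from end to end of the path. The saddle point in numbers: C8-C6 1.77 Å (bond order 0.61) and C3-O5 2.19 Å (bond order 0.27). The 409 steps of its class, computed alike, have a median of 53% for how far the two breaking bonds have come at the saddle point, and eight of ten lie between 50% and 56%; here it is 54% on the mean: this step lies inside that span. These steps split at their median reaction energy, -0.4 kcal/mol: the half with the lower reaction energies has its saddle points at a median of 53%, the other half at 54%: within a point of each other: in this class the two halves do not part; this step is of the half with the lower reaction energies. Its class beside two others computed alike, in the order of their median reaction energies; each gives that median and the median of how far the bonds have come at the saddle points: 205 steps of the kind a 1,3-dipolar cycloaddition of a nitrile sulfide to an alkyne: -75.4 kcal/mol, 18%; 2,117 steps of the kind a Claisen-type [3,3]-sigmatropic rearrangement of an allyl vinyl or allyl aryl ether, sulfide or amine: -16.3 kcal/mol, 44%; this step's own class, 409 steps: -0.4 kcal/mol, 53%. Over the steps of this step's class the bond in C8-C6's place is the further along at the saddle point in 0 of every 100, the one in C3-O5's place in 100; in 0 the two are level or no call can be made; in this step C3-O5 is the further along. A next step of this step's class has 3 points to allow for around the class's median: eight of ten or more of its steps keep within that.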